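The question is how high the barrier of the step drawn below lies, and what its transition state looks like.

The forecaster could see the structures, the bonds that change, the level and the medium, but no number of the calculation. The step is `C/[N:4]=[CH:6]/[CH:8]=[C:2](/c1ccc(F)cc1)[CH3:7]>>C[NH:4]/[CH:6]=[CH:8]\[C:2](c1ccc(F)cc1)=[CH2:7]`. As drawn, from left to right, this step is a [1,5] sigmatropic shift of hydrogen from a methyl group, cis to the imine carbon and facing the lone pair of nitrogen, to the nitrogen of a 1-azadiene, giving a dienamine.

In the reactant, H7 sits on the methyl carbon C7. C7 is bonded to C2, and C2 carries the fluorophenyl ring and is doubly bonded to C8. C8 is joined to C6, and C6 is doubly bonded to N4, which bears a methyl group. H7-N4 forms and H7-C7 breaks. In the drawn product, C7-C2 and C8-C6 are double bonds, and C2-C8 and C6-N4 are single bonds.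

The forecaster reasoned that H7, C7, C2, C8, C6 and N4 would form a cyclic transition state. It expected that ring to make the chain pucker and to break part of the conjugation, and that this would cost energy. It thought that nitrogen would accept the hydrogen more readily than a carbon terminus would. It expected the fluorophenyl group on C2 to stabilize the developing methylene by conjugation. These effects should pull the barrier down, and the forecaster guessed a figure from that balance. The forecaster judged that reactant and product would be of similar stability. It expected a roughly symmetric hydrogen transfer. It assumed that a carbon-hydrogen bond would be longer at equilibrium than a nitrogen-hydrogen bond. It guessed a value for H7-C7 at the transition state and a somewhat shorter one for H7-N4. It expected a central transition state.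

Now the calculation. For the energies, energies are given in electronic energy at M06-2X/def2-TZVP//B3LYP-D3(BJ)/def2-SVP in the gas phase and a barrier is counted from the minimum at the reactant end of the path, unless something else is named. The climb to the saddle point comes out as a 28.8 kcal/mol barrier in electronic energy above the minimum at the reactant end of the path at M06-2X/def2-TZVP//B3LYP-D3(BJ)/def2-SVP in the gas phase. The blind forecast of 33.0 kcal/mol for the barrier in electronic energy above the minimum at the reactant end of the path at M06-2X/def2-TZVP//B3LYP-D3(BJ)/def2-SVP in the gas phase lies 4.2 kcal/mol over the calculated value. The calculation also yields a reaction energy that comes to 3.0 kcal/mol in electronic energy between the minima at the two ends of the path at M06-2X/def2-TZVP//B3LYP-D3(BJ)/def2-SVP in the gas phase.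

The optimised saddle point has a single imaginary frequency of 1797i cm-1. The path has a single stage. In that motion of the hydrogen, H7-C7 makes up 49% of the stretching of the two forming and breaking bonds in the imaginary mode, and H7-N4 makes up 51% of the stretching of the two forming and breaking bonds in the imaginary mode.

The breaking bond begins with H7-C7 at 1.10 Å at the reactant end of the path and then shows H7-C7 at 1.41 Å at the transition state. The forecast of 1.40 Å for H7-C7 is 0.01 Å shorter than the calculated value and counts as a hit. On the forming side, the optimised structure has H7-N4 at 1.31 Å. The forecast of 1.32 Å for H7-N4 is 0.01 Å longer than the calculated value and counts as a hit. The path ends with H7-N4 at 1.02 Å at the product end of the path.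

For the electronic picture, bond orders are Wiberg bond orders in the IAO basis and charges are IAO charges, at B3LYP-D3(BJ)/def2-SVP. The migrating atom has a charge of 0.14 e on H7 at the reactant end of the path and a charge of 0.21 e on H7 at the transition state. The carbon it leaves has a charge of -0.41 e on C7 at the reactant end of the path and a charge of -0.47 e on C7 at the transition state. The nitrogen it approaches has a charge of -0.27 e on N4 at the reactant end of the path and a charge of -0.26 e on N4 at the transition state.

Along the chain, the saddle point shows a bond order of 1.31 for C7-C2, a bond order of 1.35 for C8-C6 and a bond order of 1.42 for C2-C8. The remaining chain bond has a bond order of 1.53 for C6-N4. The two bonds to hydrogen show a bond order of 0.45 for H7-N4 and a bond order of 0.44 for H7-C7.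

How far have these two bonds come? H7-C7 has covered 54% of the way to its product bond order, and H7-N4 has covered 51% of the way to its product bond order. H7-C7 and H7-N4 are about equally far along at the transition state. The two forming and breaking bonds have made 53% of their change in bond order on average at the transition state. The blind forecast that the transition state would be central holds: the transition state is central.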